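In `CC(C)O[C:6]1=[CH:8][CH:1]=[C:4](C)[CH2:3][S:2](=O)(=O)[CH2:9]1>>CC(C)O[C:6](/[CH:8]=[CH:1]\[C:4](C)=[CH2:3])=[CH2:9].O=[S:2]=O`, the sulfonyl sulfur S2 stands between two methylene carbons, C3 and C9. C3 is bonded to C4, which bears a methyl group, and C9 is bonded to C6, which bears an isopropoxy group through its oxygen. The step drawn here, read from left to right, is a cheletropic loss of sulfur dioxide from a 2,7-dihydrothiepine 1,1-dioxide to a hexa-1,3,5-triene whose middle double bond is cis along the chain. The reactant is a seven-membered ring of six carbons and one sulfur, with one double bond between C6 and C8 and another between C1 and C4; C8 and C1 each carry one hydrogen. Two bonds break, C9-S2 and C3-S2, and S2 leaves with its two oxygens as sulfur dioxide. The ring is gone, and the six carbons form an open chain with C9 and C3 at its ends. C9-C6, C8-C1 and C4-C3 each rise to a double bond, while C6-C8 and C1-C4 each drop to a single bond. C9 and C3, each bearing two hydrogens, are now methylene ends whose one bond to a heavy atom is the new double bond, to C6 and to C4 respectively. Counted from the reactant at its lowest located minimum: electronic energies, gas phase, geometries from B3LYP-D3(BJ)/def2-SVP throughout. Between B3LYP/def2-SVP and B3LYP-D3(BJ)/def2-SVP this step's barrier moves by +1.3 kcal/mol: from 17.3 kcal/mol to 18.6 kcal/mol. The 109 steps of its class computed alike show +1.6 kcal/mol in the median for that change, eight of ten between +0.8 kcal/mol and +1.8 kcal/mol: this step lies inside that span. A next step of this class computed alike: its barrier at B3LYP/def2-SVP plus the class's median, give or take 0.8 kcal/mol, is what to expect at B3LYP-D3(BJ)/def2-SVP: it held in eight of ten or more of these steps. With nothing added this step's barriers at B3LYP/def2-SVP and at B3LYP-D3(BJ)/def2-SVP lie 1.3 kcal/mol apart; once the median is added the distance is 0.3 kcal/mol (the sum: 18.9 kcal/mol): within the allowance. The 109 steps counted include this step. B3LYP-D3(BJ)/def2-SVP puts this step's barrier too low: on the same geometries ωB97M-V/def2-TZVP gives 36.5 kcal/mol.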